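A dimethylboryl group and a cyanophenyl group sit on neighbouring carbons of a ring of five carbons: `C[B:9](C)[C@H:5]1[CH:1]=[CH:3][CH:2]=[C:4]1c1ccc(C#N)cc1>>C[B:9](C)[C@@H:1]1[CH:5]=[C:4](c2ccc(C#N)cc2)[CH:2]=[CH:3]1`.

As drawn, from left to right, this step is a [1,5]-sigmatropic shift of a boryl group around a cyclopentadiene ring.

Which atom bears what in the reactant? C5 is the one saturated ring carbon: it bears a hydrogen and the boron atom B9. B9 has three bonds, to two methyl carbons and to C5, and the molecule is neutral. C4, bonded to C5, bears the cyanophenyl group, with the cyano group para to C4. C1, the second ring neighbour of C5, bears a hydrogen, and C3 and C2 each bear one as well.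

Where do the double bonds lie? The diene has its double bonds at C1-C3 and C2-C4, and the single bond C3-C2 joins them.

Which bonds to boron change? B9-C5 breaks and B9-C1 forms, in the same step. The boron atom keeps both methyl groups, the hydrogen on C5 stays on C5, and the hydrogen on C1 stays on C1. The benzene ring and its cyano group are drawn alike on both sides of the arrow.

What becomes of the double bonds in the ring? C1-C3 drops to a single bond, and C2-C4 drops to a single bond. C5-C4 rises to a double bond, and C3-C2 rises to a double bond.

What is new in the product? C1 is now the saturated ring carbon and the drawn stereocentre, bearing boron and its hydrogen. C5 now stands between the boron-bearing carbon and C4, which still bears the cyanophenyl group. Reactant and product are isomers, each a cyclopentadiene with two double bonds in the ring.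

B3LYP-D3(BJ)/def2-SVP for energies, geometries and harmonic frequencies alike, an ideal gas at 298.15 K and 1 atm; in this class one molecule passes through the saddle point, and barriers count from the reactant at its lowest located minimum.

A Gibbs free energy of activation adds to the electronic barrier the changes in zero-point energy, thermal enthalpy and, times minus the temperature, entropy.

This reaction's barrier: 5.3 kcal/mol in electronic energy, 6.3 kcal/mol in free energy; the correction is +1.0 kcal/mol.

One molecule keeps its translation and nearly all its rotation: the entropy term alone comes to +1.7 kcal/mol.

46 reactions of the class are counted: their median correction is +0.8 kcal/mol, and four of five run from +0.3 kcal/mol to +1.2 kcal/mol; here it lies inside that range.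

Adding 0.8 kcal/mol to the electronic barrier of each of these reactions gave the one in free energy to within 0.5 kcal/mol in at least four cases in five: the margin to keep.

5.3 kcal/mol plus 0.8 kcal/mol makes 6.1 kcal/mol; computed: 6.3 kcal/mol; the gap, 0.2 kcal/mol, lies inside the margin.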